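`CC(=O)N(C)[C:3](=[CH2:8])[CH2:5][S@@:4](C)=[O:2]>>CC(=O)N(C)[C:3]([CH2:8][O:2][S:4]C)=[CH2:5]`

`C[S@:4]([CH2:5][C:3](C=O)=[CH2:8])=[O:2]>>C[S:4][O:2][CH2:8][C:3](C=O)=[CH2:5]`

Read from left to right, both reactions drawn here are of one class: each is a [2,3]-sigmatropic rearrangement of an allylic sulfoxide or selenoxide (the Mislow-Evans type).

The single change between the two structures is the group on C3: the acetyl(methyl)amino member carries there an amide nitrogen bearing a methyl and an acetyl group, and the formyl member carries a formyl group, attached through its carbonyl carbon. The rest of the two reactants is the same. Each is an allylic sulfoxide: S4 bears a methyl group and O2 and is attached to the methylene carbon C5; C5 is bonded to C3, and C3 is joined by a double bond to the terminal methylene carbon C8. In both reactions C8-O2 forms and C5-S4 breaks. C3-C5 rises to a double bond, C8-C3 drops to a single bond, and S4-O2 drops to a single bond. At the transition state the reacting atoms C8, C3, C5, S4 and O2 form a ring of five atoms. C3 is a member of that ring and neither gains nor loses a neighbour; it stands next to C5 and C8, the carbons of the bonds that break and form. Each product is a sulfenate ester: O2 links S4, which keeps its methyl group, to C8, and C5 is the terminal methylene of the new double bond.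

A barrier means, for both members, the height above the reactant at its lowest located minimum; no lower barrier is named where the two lie within 1.0 kcal/mol; all barriers here come from one level, B3LYP-D3(BJ)/def2-SVP, in the gas phase; both kinds of energy rest on the geometries computed at B3LYP-D3(BJ)/def2-SVP, and the harmonic frequencies are computed there too; the free energies are for 298.15 K, each molecule taken as an ideal gas at 1 atm.

In electronic energy the barrier is 14.9 kcal/mol for the acetyl(methyl)amino member and 13.2 kcal/mol for the formyl member; the gap is 1.7 kcal/mol, and the lower barrier is the formyl member's.

For the acetyl(methyl)amino member the barrier in free energy is 14.1 kcal/mol, for the formyl member it is 12.9 kcal/mol; the gap is 1.2 kcal/mol, and the lower barrier is the formyl member's.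

The change from electronic energy to free energy moves the acetyl(methyl)amino member's barrier by -0.8 kcal/mol and the formyl member's by -0.3 kcal/mol; the formyl member's barrier less the acetyl(methyl)amino member's makes a gap of -1.7 kcal/mol before the change and of -1.2 kcal/mol after, a move of 0.5 kcal/mol.

With 156 pairs of 125 reactions of this class counted, by size, the median move is 0.3 kcal/mol for a barrier and 0.4 kcal/mol for a gap, and eight gaps of ten move by 0.9 kcal/mol or less; counted over the 86 pairs whose gap is called in electronic energy: the same order in free energy in 76, the other order in none, too close to call in 10; this pair is among those counted.

With a further pair of the class in view, the gap in free energy is usually found within 0.9 kcal/mol of the gap in electronic energy; a barrier by itself moves by 0.3 kcal/mol in the median, no further than a gap (0.4 kcal/mol); these numbers are on the change of the kind of energy alone, not on how true the harmonic treatment is.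

The gap of this pair moves by 0.5 kcal/mol, which lies within the 0.9 kcal/mol of eight in ten; the pair's order holds: the formyl member has the lower barrier in electronic energy and in free energy.

How often such an estimate holds was counted on some computed cases of the class; for further cases it may hold less often.

A basis as small as def2-SVP describes oxidised sulfur poorly. Outside that comparison, on the same geometries, the more reliable ωB97M-V/def2-TZVP gives electronic barriers of 26.9 kcal/mol for the acetyl(methyl)amino member and 24.2 kcal/mol for the formyl member.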